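The question is which bonds can form when `C[C:5]#[N+:7][CH2-:9]` adds across the double bond of `C/[CH:8]=[CH:1]\OC(F)(F)F`, and how the two possible orientations compare at their transition states and in their products.

Begin with the groups as drawn. At one end of the ylide stands C5, which carries a methyl group and is triple-bonded to N7, the atom with the formal positive charge. At the other end stands C9, a methylene carbon with the formal negative charge, joined to N7. On the alkene, C8 carries a methyl group and C1 carries the trifluoromethoxy group through its oxygen, and these two groups stand cis across C1-C8.

Each end of the ylide must bond to one alkene carbon, and that leaves two ways round. On the trifluoromethoxy-bearing carbon at substituted carbon path, `C[C:5]#[N+:7][CH2-:9].C/[CH:8]=[CH:1]\OC(F)(F)F>>C[C:5]1=[N:7][CH2:9][C@H:8](C)[C@@H:1]1OC(F)(F)F`, C5-C1 and C9-C8 form. Here the carbon with the trifluoromethoxy group ends up next to C5, the ylide carbon that carries a methyl group. On the trifluoromethoxy-bearing carbon at unsubstituted carbon path, `C[C:5]#[N+:7][CH2-:9].C/[CH:8]=[CH:1]\OC(F)(F)F>>C[C:5]1=[N:7][CH2:9][C@H:1](OC(F)(F)F)[C@@H:8]1C`, C5-C8 and C9-C1 form. Here the same carbon ends up next to the methylene carbon C9. On both paths C1-C8 drops to a single bond and C5-N7 drops to a double bond. The two products, `C[C:5]1=[N:7][CH2:9][C@H:8](C)[C@@H:1]1OC(F)(F)F` and `C[C:5]1=[N:7][CH2:9][C@H:1](OC(F)(F)F)[C@@H:8]1C`, each hold a five-membered ring with one nitrogen in it. Around the ring the atoms run N7, C9, C8, C1, C5 on the one path and N7, C9, C1, C8, C5 on the other.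

From the structures alone, the forecaster reasoned that the oxygen on C1 would push electron density onto C8 and leave C1 comparatively positive. It thought that the trifluoromethyl group would weaken that donation and make C1 still more electrophilic. The forecaster argued that the anionic C9 should reach toward C1. The other orientation might have a small advantage in space, but the forecaster judged that the electronic match of C9 with C1 would outweigh it. The forecaster expected that the trifluoromethoxy-bearing carbon at unsubstituted carbon path would have the lower barrier.

Now the barriers: energies are given in electronic energy at ωB97M-V/def2-TZVP//B3LYP-D3(BJ)/def2-SVP in the gas phase and a barrier is counted from the separated molecules, unless something else is named. The blind forecast that the trifluoromethoxy-bearing carbon at unsubstituted carbon path would have the lower barrier does not hold: the barrier in electronic energy above the separated molecules at ωB97M-V/def2-TZVP//B3LYP-D3(BJ)/def2-SVP in the gas phase on the trifluoromethoxy-bearing carbon at unsubstituted carbon path, 7.7 kcal/mol, and that on the trifluoromethoxy-bearing carbon at substituted carbon path, 7.8 kcal/mol, are about the same. Set side by side, the barrier in electronic energy above the separated molecules at ωB97M-V/def2-TZVP//B3LYP-D3(BJ)/def2-SVP in the gas phase of the trifluoromethoxy-bearing carbon at substituted carbon path and that of the trifluoromethoxy-bearing carbon at unsubstituted carbon path lie 0.1 kcal/mol apart, which counts as about the same. The trifluoromethoxy-bearing carbon at unsubstituted carbon path and the trifluoromethoxy-bearing carbon at substituted carbon path lie too close to name a winner.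

Each path is one step from the two partners to the ring. The next question is how far the two forming bonds have come at each transition state. By bond order is meant the Wiberg bond order in the IAO basis, at B3LYP-D3(BJ)/def2-SVP. On the path with C5-C1 and C9-C8 as its new bonds, C5-C1 has made 24% of its change in bond order at the transition state of the trifluoromethoxy-bearing carbon at substituted carbon path, and C9-C8 has made 23% of its change in bond order. As for the balance between this pair, C5-C1 and C9-C8 are about equally far along at the transition state of the trifluoromethoxy-bearing carbon at substituted carbon path. The other path has C5-C8 and C9-C1 as its new bonds: C5-C8 has made 25% of its change in bond order at the transition state of the trifluoromethoxy-bearing carbon at unsubstituted carbon path, and C9-C1 has made 24% of its change in bond order. On the balance of these two, at the transition state of the trifluoromethoxy-bearing carbon at unsubstituted carbon path, C5-C8 and C9-C1 are about equally far along.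

As for the place of the saddle point along the reaction, the transition state is early in both paths. Comparing the two transition states directly, the two paths are about the same in the mean share of their change in bond order that the two forming bonds have made and the synchronicity, all at the transition state.

Turning to the two ring products, the reaction energy in electronic energy between the separate, relaxed molecules of the two sides at ωB97M-V/def2-TZVP//B3LYP-D3(BJ)/def2-SVP in the gas phase on the trifluoromethoxy-bearing carbon at unsubstituted carbon path, -78.8 kcal/mol, is lower than that on the trifluoromethoxy-bearing carbon at substituted carbon path, -77.7 kcal/mol. Last comes the pair of barriers at the level used for the geometries: the barrier in electronic energy above the separated molecules at B3LYP-D3(BJ)/def2-SVP in the gas phase on the trifluoromethoxy-bearing carbon at unsubstituted carbon path, 4.9 kcal/mol, and that on the trifluoromethoxy-bearing carbon at substituted carbon path, 5.0 kcal/mol, are about the same.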